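A: Start with the drawing, `C[C:4](O)([CH3:1])[C@@H:5](C)[O:9]O`. C4 bears a hydroxyl group and two methyl groups, one of which is C1. Its neighbour C5 bears a hydrogen, a methyl group and the hydroperoxy group, attached through O9.

B: And on the other side?

A: `C[C@@:4](O)([O:9]O)[CH:5](C)[CH3:1]`. The methyl carbon C1 now sits on C5, and O9 sits on C4 next to the hydroxyl group. Four bonds are involved. C5-C1 forms and C4-O9 forms. C4-C1 breaks and C5-O9 breaks. The reacting atoms C1, C4, C5 and O9 make a ring of four atoms at the transition state.

B: Two groups swapping places across one carbon-carbon bond. What would one say with nothing but the drawing?

A: A forecaster who saw only the structures tried it. The forecaster reasoned that an oxygen with lone pairs should bridge two carbons more comfortably than a methyl group. It reasoned that the methyl group has only the electron pair of its breaking bond to share, so its bridging should be the costly part.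

B: And the sequence it drew from that?

A: It expected O9 to lean toward C4 at the outset, with the hydroxyl group on C4 expected to steady any electron deficiency there. The bond from C4 to O9 would then change before the bond from C4 to C1. The forecaster pictured the oxygen changes opening the path and the carbon changes trailing, so the path should run in two stages through one saddle point.

B: Where did it put the saddle point, and how costly was the climb in its view?

A: The forecaster judged that both bridges would be partly made and partly broken there, so the transition state should be central. The forecaster argued that a methyl group bridges poorly and that a four-centre arrangement is costly, so the exchange should be very expensive for a neutral molecule.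

B: Now the path itself. Conventions, please.

A: On energies, what follows is electronic energy at B3LYP-D3(BJ)/def2-SVP in the gas phase wherever nothing else is named, with each barrier counted from the minimum at the reactant end of the path. On bonding, the bond orders are of Wiberg's kind, in the IAO basis.

B: Where do the four atoms stand at the start of the stretch?

A: Look at the two bonds still in place and the two contacts across the ring: 1% into the stretch of the path in which the bonds change, the electronic energy at B3LYP-D3(BJ)/def2-SVP in the gas phase stands at 24.7 kcal/mol above the minimum at the reactant end of the path; C5-C1 is 2.40 Å long (bond order 0.02), C4-O9 is 2.57 Å long (0.01), C4-C1 is 1.64 Å long (0.94), C5-O9 is 1.72 Å long (0.80).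

B: What is there to look at on the product side?

A: The methyl carbon at its new partner, and O9 between the two carbons: 75% into that stretch the energy stands at 34.4 kcal/mol; C5-C1 is 1.56 Å long (bond order 0.96), C4-O9 is 2.14 Å long (0.47), C4-C1 is 2.33 Å long (0.03), C5-O9 is 2.60 Å long (0.01).

B: Where between those two does the top lie?

A: In the calculation, the transition state lies at 38% of the stretch of the path in which the bonds change. About its character, the blind forecast that the transition state would be central holds: judged by how far the bond changes have come, the transition state is central.

B: How do the two bonds at C4 come in sequence?

A: The forecast that C4-O9 would change before C4-C1 along the path does not hold: along the path C4-O9 lags behind C4-C1.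

B: And the two bonds of O9?

A: For that pair, along the path C5-O9 changes before C4-O9.

B: Does the profile divide into parts?

A: On the form of the path, the blind forecast that the path would run in two stages does not hold: the path has a single stage.

B: That leaves the height.

A: The top of the path corresponds to a barrier in electronic energy above the minimum at the reactant end of the path at B3LYP-D3(BJ)/def2-SVP in the gas phase that comes to 80.6 kcal/mol. A single-point energy on the same geometries yields a barrier in electronic energy above the minimum at the reactant end of the path at ωB97M-V/def2-TZVP//B3LYP-D3(BJ)/def2-SVP in the gas phase that comes to 82.6 kcal/mol.

B: And against the number committed to beforehand?

A: As to the height, the blind forecast of 55.0 kcal/mol for the barrier in electronic energy above the minimum at the reactant end of the path at B3LYP-D3(BJ)/def2-SVP in the gas phase lies 25.6 kcal/mol under the calculated value.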